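Start with the drawing of the reactant, `C1[C@@H]2[N:3]([CH2:1]2)[C@H:9]1[C:5]#[N:7]`. A four-membered ring and a three-membered ring share the nitrogen N3 and one bridgehead carbon. C9 sits in the four-membered ring next to N3 and carries the cyano group, C5 and N7. C1 is the methylene carbon of the three-membered ring, bonded to N3, and H1 is one of its hydrogens. The product is `C([C@@H]1[N:3]=[CH:1]1)[CH:9]=[C:5]=[NH:7]`. Comparing the two drawings, C9-N3 breaks, so the four-membered ring opens. C1-H1 breaks and N7-H1 forms, so the hydrogen ends up on the nitrogen of what was the cyano group. C1-N3 rises to a double bond inside the three-membered ring, C5-C9 rises to a double bond, and N7-C5 drops to a double bond. The reacting atoms H1, C1, N3, C9, C5 and N7 make up a ring of six at the transition state.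

What would one expect from the structures alone? The forecaster pictured the electrons shifting round this cyclic array in a single event, and it expected no intermediate on the way. The forecaster reasoned that opening the four-membered ring should help the reaction along, but that the unsaturated three-membered ring of the product would take back part of the gain. It thought the tight bicyclic skeleton should make the six-atom arrangement awkward to reach, and it expected the barrier to reflect both effects. For the hydrogen, the forecaster argued that H1 would have some distance to travel to N7, so that C1-H1 should lengthen before N7-H1 takes shape. The forecaster assumed that the step would cost energy overall, so that the transition state should come late.

Now to the computed path, with two conventions up front. For the energies, the level is B3LYP-D3(BJ)/def2-SVP in the gas phase and the energies are given in electronic energy, unless something else is named; a barrier is counted from the minimum at the reactant end of the path. For the bonding, by bond order is meant the Wiberg bond order in the IAO basis.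

The thing to watch in the opening part of the path is the ring bond at C9 and the gap between H1 and N7. 25% into the stretch of the path in which the bonds change, the electronic energy at B3LYP-D3(BJ)/def2-SVP in the gas phase stands at 34.0 kcal/mol above the minimum at the reactant end of the path; N7-H1 is 1.82 Å long (bond order 0.06), C1-H1 is 1.09 Å long (0.87), C9-N3 is 1.93 Å long (0.79).

Next, look at where the hydrogen stands between its two partners and at what remains between C9 and N3 on the far side of the top. 76% into that stretch the energy stands at 57.4 kcal/mol; N7-H1 is 1.13 Å long (bond order 0.67), C1-H1 is 1.61 Å long (0.20), C9-N3 is 2.27 Å long (0.20).

Where does the top itself lie between these two points? In the calculation, the transition state comes at 68% of the stretch of the path in which the bonds change. On its position, the blind forecast that the transition state would be late does not hold: judged by how far the bond changes have come, the transition state is central.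

How do the three drawn bond changes stand relative to each other? The ring bond comes out like this: C9-N3 is half changed at 62% of the stretch of the path in which the bonds change. For the hydrogen leaving carbon, C1-H1 is half changed at 66% of that stretch, and for its arrival on nitrogen, N7-H1 is half changed at 67% of that stretch. As to the sequence, the blind forecast that C1-H1 would change before N7-H1 along the path stays open: the calculation does not settle it. The forecast that the path would run in one stage holds: the path runs in one stage.

How high is the climb? The path tops out with a barrier of 60.5 kcal/mol in electronic energy above the minimum at the reactant end of the path at B3LYP-D3(BJ)/def2-SVP in the gas phase. A single-point energy on the same geometries gives a barrier of 70.6 kcal/mol in electronic energy above the minimum at the reactant end of the path at ωB97M-V/def2-TZVP//B3LYP-D3(BJ)/def2-SVP in the gas phase. Regarding the height, the blind forecast of 40.0 kcal/mol for the barrier in electronic energy above the minimum at the reactant end of the path at B3LYP-D3(BJ)/def2-SVP in the gas phase was 20.5 kcal/mol too low.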